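`CC(=O)O/[CH:1]=[CH:8]/[CH2:9][SiH3:6]>>CC(=O)O[C@H:1]([CH:8]=[CH2:9])[SiH3:6]`

`FC(F)(F)c1ccc(/[CH:1]=[CH:8]/[CH2:9][SiH3:6])cc1>>FC(F)(F)c1ccc([C@@H:1]([CH:8]=[CH2:9])[SiH3:6])cc1`

As drawn, from left to right, either reaction is a 1,3-silyl shift of an allylsilane.

One group separates the two reactants: the substituent on C1 is an acetoxy group in the acetoxy member and a para-substituted benzene ring in the 4-(trifluoromethyl)phenyl member. The rest of the drawing is common to both. Each reactant is an allylsilane built on the three-carbon chain C1, C8, C9, with a double bond between C1 and C8 and a methylene carbon C9 that carries the silyl group through Si6. In the acetoxy member, C1 is bound to the single-bonded oxygen of the acetoxy group. In the 4-(trifluoromethyl)phenyl member, C1 is bound to a ring carbon, and the trifluoromethyl group stands para to that carbon. In both reactions Si6-C1 forms and Si6-C9 breaks, while C8-C1 drops to a single bond and C9-C8 rises to a double bond. The varied group sits directly on C1, the atom that gains the bond to Si6; C9, the atom that loses Si6, lies two bonds from C1 through C8. Each product has C1 as a stereocentre bearing one hydrogen, the silyl group, the varied group and a vinyl group made of C8 and its terminal methylene C9.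

Each structure is optimised at B3LYP-D3(BJ)/def2-SVP, and the harmonic frequencies are computed on it at the same level; the level B3LYP-D3(BJ)/def2-SVP and the gas phase apply to every barrier here; for either member a barrier is the height above the reactant at its lowest located minimum; at 1.0 kcal/mol or less a gap counts as too close to call; a free energy here means 298.15 K and an ideal gas at 1 atm for every molecule. For the acetoxy member the barrier in electronic energy is 54.9 kcal/mol, for the 4-(trifluoromethyl)phenyl member it is 47.5 kcal/mol, a gap of 7.4 kcal/mol with the 4-(trifluoromethyl)phenyl member as the lower. In free energy one finds a barrier of 55.0 kcal/mol for the acetoxy member and of 48.1 kcal/mol for the 4-(trifluoromethyl)phenyl member; the 4-(trifluoromethyl)phenyl member's is the lower by 6.9 kcal/mol. From electronic energy to free energy the acetoxy member's barrier moves by +0.1 kcal/mol and the 4-(trifluoromethyl)phenyl member's by +0.6 kcal/mol; the gap between the two, counted as the 4-(trifluoromethyl)phenyl member's barrier less the acetoxy member's, changes from -7.4 kcal/mol to -6.9 kcal/mol, by 0.5 kcal/mol. Across 257 counted pairs of 198 reactions in this class, the median size of a barrier's move is 0.4 kcal/mol, that of a gap's move 0.3 kcal/mol; 0.6 kcal/mol or less is the move of eight gaps in ten; counted over the 166 pairs whose gap is called in electronic energy: the same order in free energy in 153, the other order in none, too close to call in 13; the count takes in this pair too. As for a further pair of this class, take the gap in electronic energy as the estimate of the gap in free energy, usually to within 0.6 kcal/mol; against a gap's 0.3 kcal/mol, a barrier's own median move is 0.4 kcal/mol: more, but not twice as much; the 0.6 kcal/mol comes from the spread of the gaps' moves and says nothing of the error of the harmonic treatment. With 0.5 kcal/mol, the move of this pair's gap lies within the allowance of 0.6 kcal/mol; and the order stands: the lower barrier is the 4-(trifluoromethyl)phenyl member's in electronic energy and in free energy.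

How often such an estimate holds was counted on some computed cases of the class; for further cases it may hold less often.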